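Question: for the addition of `CC(=O)[CH:9]=[N+:3]=[N-:8]` to `[CH2:6]=[C:2](C)C`, how high is the barrier at each of the levels of theory applied to it, and by how much does each of them differ from the level of the geometry?

At the saddle point the reacting atoms C9, N3, N8, C2 and C6 form a ring of five atoms, with the acetyl carbonyl group s-trans to the reacting C9-N3 double bond. The labelled reaction is `CC(=O)[CH:9]=[N+:3]=[N-:8].C[C:2](C)=[CH2:6]>>CC(=O)[C@@H:9]1[N:3]=[N:8][C:2](C)(C)[CH2:6]1`. In `CC(=O)[CH:9]=[N+:3]=[N-:8]` the carbon C9 bears the acetyl group and a hydrogen, and it is joined to N3, which carries the formal positive charge; N8, at the end of the chain, carries the formal negative charge. In `C[C:2](C)=[CH2:6]` the carbon C2 bears two methyl groups, and C6 is the methylene end. Two bonds form: C9-C6 is a new bond between the carbon next to the acetyl group and the methylene end, and N8-C2 is a new bond between the terminal nitrogen and the carbon with the two methyl groups. C9-N3 drops to a single bond, and C6-C2 drops to a single bond as well. The product `CC(=O)[C@H:9]1[CH2:6][C:2](C)(C)[N:8]=[N:3]1` has neither formal charge left, and N3 and N8 are drawn in it with a double bond between them.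

The saddle point and the minima on both sides were optimised at B3LYP-D3(BJ)/def2-SVP in the gas phase; each of the other levels is a single point on those structures. What stays open is this: how high is the barrier at the level of the geometry, what does each of the other three levels make of it, and which way and by how much does each differ?

An energy needs its convention: barriers are counted from the separated molecules; unless something else is named they are given in electronic energy, in the gas phase, at B3LYP-D3(BJ)/def2-SVP. For this addition the optimisation level yields a barrier of 16.3 kcal/mol in electronic energy above the separated molecules at B3LYP-D3(BJ)/def2-SVP in the gas phase. Next, with the same basis set, comes a barrier of 15.6 kcal/mol in electronic energy above the separated molecules at PBE0-D3(BJ)/def2-SVP//B3LYP-D3(BJ)/def2-SVP in the gas phase. With the other basis set, the calculation finds a barrier of 22.0 kcal/mol in electronic energy above the separated molecules at M06-2X/def2-TZVP//B3LYP-D3(BJ)/def2-SVP in the gas phase. The fourth value is a barrier of 20.2 kcal/mol in electronic energy above the separated molecules at ωB97M-V/def2-TZVP//B3LYP-D3(BJ)/def2-SVP in the gas phase.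

Now the reaction energies, in the same order. The addition has a reaction energy of -28.3 kcal/mol in electronic energy between the separate, relaxed molecules of the two sides at B3LYP-D3(BJ)/def2-SVP in the gas phase. Then follows a reaction energy of -36.2 kcal/mol in electronic energy between the separate, relaxed molecules of the two sides at PBE0-D3(BJ)/def2-SVP//B3LYP-D3(BJ)/def2-SVP in the gas phase. The third level has a reaction energy of -29.9 kcal/mol in electronic energy between the separate, relaxed molecules of the two sides at M06-2X/def2-TZVP//B3LYP-D3(BJ)/def2-SVP in the gas phase. The fourth has a reaction energy of -34.2 kcal/mol in electronic energy between the separate, relaxed molecules of the two sides at ωB97M-V/def2-TZVP//B3LYP-D3(BJ)/def2-SVP in the gas phase.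

There remain the shifts of the barrier against the geometry's own level. Going from B3LYP-D3(BJ)/def2-SVP to PBE0-D3(BJ)/def2-SVP//B3LYP-D3(BJ)/def2-SVP, in electronic energy in the gas phase, moves the barrier, counted from the separated molecules, by 0.7 kcal/mol, which counts as about the same. Going from B3LYP-D3(BJ)/def2-SVP to M06-2X/def2-TZVP//B3LYP-D3(BJ)/def2-SVP, in electronic energy in the gas phase, raises the barrier, counted from the separated molecules, by 5.7 kcal/mol. Going from B3LYP-D3(BJ)/def2-SVP to ωB97M-V/def2-TZVP//B3LYP-D3(BJ)/def2-SVP, in electronic energy in the gas phase, raises the barrier, counted from the separated molecules, by 3.9 kcal/mol.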